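The forecaster thought of charge on seeing `n12c(nc(N3[C@H](C[C@@H](C3)[N:4]([C@@H](C(=O)N[C@@H](C(=O)O)C)C)CCC[CH2:9][Br:5])C)c(F)c1)c(-c1c(cc(cc1)F)F)cc(C(=O)O)c2=O>>c1c(c(=O)n2c(nc(c(F)c2)N2[C@@H](C)C[C@@H](C2)[N+:4]2(CCC[CH2:9]2)[C@@H](C(N[C@@H](C(=O)O)C)=O)C)c1-c1c(cc(cc1)F)F)C(=O)O.[Br-:5]`. The step is a displacement of bromide by an amine of the same chain, which closes a ring. The forecaster reasoned that two neutral ends would give a cation and an anion. It argued that this charge separation in the gas phase would be the main obstacle.

What should ease the closure? The forecaster reasoned that a five-membered ring should close at a small penalty. It thought that the chain could reach a nearly collinear approach. Bromide was expected to leave well. The forecaster thought that Coulomb attraction within the close ion pair would offset part of the charge separation.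

What should resist it? The forecaster judged that N4 would pay for its two branched carbons, since a quaternary centre would form there. It thought that the neighbouring amide carbonyl would make the lone pair slightly less nucleophilic.

How high should the barrier be? The forecaster reasoned that this closure should need somewhat less than simple amine and methyl bromide reactions in the gas phase. It inferred this from the ion-pair geometry and a possible stabilization of the bromide.

And the two changing bonds? The forecaster expected C9-Br5 to be stretched at the transition state. N4-C9 should be slightly long there because of the branched carbons on N4 and the ring constraint.

The neural network potential OrbMol v2 provided the coordinates and energies. The zero is the starting minimum, in gas-phase electronic energy.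

The closure carries a barrier of 28.8 kcal/mol. The blind guess of 24.0 kcal/mol for the barrier lies 4.8 kcal/mol under the calculated value. The step as a whole comes with a reaction energy of 6.3 kcal/mol, from the first minimum to the last, with the products together as an ion pair. The path began from one starting conformer.

GFN2-xTB provided the Wiberg bond orders. The saddle point has an N4-C9 bond order of 0.36 at the saddle point and a C9-Br5 bond order of 0.53.

Now the bond that breaks. The reactant shows a C9-Br5 distance of 1.95 Å at the path's start. The saddle point shows a C9-Br5 separation of 2.51 Å in the transition state. The forecast of 2.60 Å for C9-Br5 is 0.09 Å longer than the calculated value.

Now the bond that forms. The product shows N4-C9 at 1.53 Å at the path's end. The saddle point has an N4-C9 distance of 1.98 Å in the transition structure. The forecast of 2.08 Å for N4-C9 is 0.10 Å longer than the calculated value. The potential approximates ωB97M-V with def2-TZVPD. The uphill reaction energy belongs to the gas phase. A polar solvent stabilises the ammonium and bromide ions, and there such a ring closure runs downhill.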